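`CC(C)(C(=O)C(F)(F)F)[C:8]#[CH:7].C[S:9][OH:4]`

Start with what you can read off the drawing. The alkyne has a hydrogen on its terminal carbon C7, and the inner alkyne carbon C8 carries a quaternary carbon. That quaternary carbon bears two methyl groups and a ketone carbonyl, and the carbonyl ends in a trifluoromethyl group. Notice that the quaternary carbon stands between C8 and all of these groups. The other partner has S9 in the middle, with a methyl group on one side and O4 on the other, and O4 carries H4.

Here is the reaction as drawn: `CC(C)(C(=O)C(F)(F)F)[C:8]#[CH:7].C[S:9][OH:4]>>CC(C)(C(=O)C(F)(F)F)[C:8](=[CH2:7])[S@:9](C)=[O:4]`.

As drawn, from left to right, this step is a syn addition of a sulfenic acid to an alkyne over five centres, giving the vinyl sulfoxide.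

Which bonds have to change? Compare the two sides and you can count them. Two bonds form, C7-H4 and C8-S9, and one breaks, O4-H4. C7-C8 is drawn triple on the left and double on the right, and O4-S9 goes from single to double. So H4 passes from O4 to C7, and S9 ends up on C8, which leaves a methylene end at C7. The ketone and the methyl groups come through unchanged as drawn.

What you cannot read off the drawing is the timing and the height, so let us put our questions to the calculation one at a time. A word on the numbers you will meet: barriers are counted from the complex of the two partners; unless something else is named they are given in electronic energy, in the gas phase, at B3LYP-D3(BJ)/def2-SVP. Also, charges are IAO charges and bond orders are Wiberg bond orders in the IAO basis.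

Where does the transition state lie? The transition state lies at 53% of the stretch of the path in which the bonds change. Now look at C7-H4, C8-S9 and O4-H4 at that place. At 53% of the stretch of the path in which the bonds change the electronic energy at B3LYP-D3(BJ)/def2-SVP in the gas phase is 16.0 kcal/mol above the complex of the two partners, with C7-H4 at 1.47 Å (bond order 0.35), C8-S9 at 2.38 Å (0.39), O4-H4 at 1.14 Å (0.53).

How high is the step? It carries a barrier above the complex of the two partners, in electronic energy at B3LYP-D3(BJ)/def2-SVP in the gas phase that comes to 16.0 kcal/mol, and beside that stands a barrier above the complex of the two partners, in electronic energy at ωB97M-V/def2-TZVP//B3LYP-D3(BJ)/def2-SVP in the gas phase that comes to 18.1 kcal/mol.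

Back to H4, the atom you saw passing from O4 to C7. Do its two bonds change one after the other, or as a pair? Along the path O4-H4 and C7-H4 change together. And at the saddle point itself, which of the two has come further? O4-H4 and C7-H4 are about equally far along at the transition state. Where along the path does each of the three bonds reach its midway mark? C7-H4 is half changed at 57% of the stretch of the path in which the bonds change, C8-S9 is half changed at 55% of that stretch, and O4-H4 is half changed at 57% of that stretch. Is this transition state early or late? Early or late is judged here by the bond orders: on average the three forming and breaking bonds have come 39% of their way at the transition state (early under 40%, late over 60%), which makes it early; the place on the way, in per cent of the stretch, is a second measure.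

Now go on along the path, past the saddle point, and look again at H4 and S9. At 95% of the stretch of the path in which the bonds change the electronic energy at B3LYP-D3(BJ)/def2-SVP in the gas phase is 7.5 kcal/mol below the complex of the two partners, with C7-H4 at 1.10 Å (bond order 0.88), C8-S9 at 2.05 Å (0.73), O4-H4 at 1.92 Å (0.05). Mind that the point at 95% of that stretch is not the path's end: its energy stands 7.2 kcal/mol above the minimum at the product end of the path. The step as a whole comes with a -14.7 kcal/mol reaction energy between the minima at the two ends of the path, in electronic energy at B3LYP-D3(BJ)/def2-SVP in the gas phase. A basis as small as def2-SVP describes oxidised sulfur poorly. With the geometries unchanged, a better level, ωB97M-V/def2-TZVP, gives this step a reaction energy of -22.5 kcal/mol.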